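The reaction is `N#C[C:8]1([NH2:3])C[O:6]1.[CH2:7]=[CH2:4]>>[H]/[N:3]=[C:8](/C#N)C[O:6][CH2:4][CH3:7]`. In the first reactant, `N#C[C:8]1([NH2:3])C[O:6]1`, the carbon C8 belongs to a three-membered ring that also holds the oxygen O6 and a methylene group. The same carbon C8 bears a cyano group and the amino nitrogen N3, and N3 carries the hydrogen H3. The second reactant, `[CH2:7]=[CH2:4]`, has two methylene ends, C4 and C7, joined by a double bond and without any further substituent. In the product, `[H]/[N:3]=[C:8](/C#N)C[O:6][CH2:4][CH3:7]`, O6 is an ether oxygen between the former ring methylene and an ethyl group, and C8 is the carbon of an imine.

Four bonds change as drawn. The ring bond C8-O6 breaks. The bond C4-O6 forms. The bond N3-H3 breaks. The bond C7-H3 forms. In addition, C8-N3 rises to a double bond and C4-C7 drops to a single bond. The reacting atoms H3, N3, C8, O6, C4 and C7 make up a ring of six atoms at the transition state.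

The forecaster reasoned that the groups on C8 would set the timing. It reasoned that the lone pair of the amino nitrogen and the cyano group could both support an electron deficiency growing at C8 as the ring bond stretches, but it was mistaken about the cyano group, which withdraws electrons and on balance works against such a deficiency. The forecaster expected the ring bond to lengthen first, with O6 reaching toward C4, and expected H3 to leave N3 only once the new ether link was largely in place. Within the hydrogen transfer the old bond should start to lengthen before the new one builds up, so the forecaster expected N3-H3 to change before C7-H3. The forecaster pictured a single transition state on a path that would run in two stages, ring opening with ether formation and then the hydrogen shift. The forecaster thought that the unsubstituted alkene would keep the barrier up, while the opening of the small ring and the groups on C8 should hold it down. The forecaster argued that the transition state should sit roughly midway along the path.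

Two conventions come in ahead of the numbers: energies are given in electronic energy at B3LYP-D3(BJ)/def2-SVP in the gas phase, unless something else is named, and a barrier is counted from the complex of the two partners, and by bond order is meant the Wiberg bond order in the IAO basis.

The thing to look at near the reactant end is the ring bond, set against the two contacts to the alkene. The calculation gives the following state of the molecule: 1% into the stretch of the path in which the bonds change, the electronic energy at B3LYP-D3(BJ)/def2-SVP in the gas phase stands at 10.7 kcal/mol above the complex of the two partners; C7-H3 is 2.24 Å long (bond order 0.02), C4-O6 is 2.55 Å long (0.02), N3-H3 is 1.02 Å long (0.88), C8-O6 is 1.63 Å long (0.70).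

Where does the top of the path lie? According to the calculation, the transition state lies at 56% of the stretch of the path in which the bonds change. On the position: the blind forecast that the transition state would be central holds: judged by how far the bond changes have come, the transition state is central.

How high is that top? The calculation gives a barrier in electronic energy above the complex of the two partners at B3LYP-D3(BJ)/def2-SVP in the gas phase that comes to 41.6 kcal/mol. Beside it stands a barrier in electronic energy above the complex of the two partners at ωB97M-V/def2-TZVP//B3LYP-D3(BJ)/def2-SVP in the gas phase that comes to 54.2 kcal/mol. On the height: the blind forecast of 38.0 kcal/mol for the barrier in electronic energy above the complex of the two partners at B3LYP-D3(BJ)/def2-SVP in the gas phase came out 3.6 kcal/mol too low.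

Do the bonds change one by one? For the ring bond and the new ether bond, along the path C4-O6 lags behind C8-O6. For the ring bond and the bond from nitrogen to hydrogen, along the path C8-O6 changes before N3-H3. On the two bonds of the hydrogen transfer: the blind forecast that N3-H3 would change before C7-H3 along the path stays open: the calculation does not settle it. On the shape of the path: the forecast that the path would run in two stages does not hold: the path runs in one stage.

What remains to look at is the product end, where the ethyl group and the ether link are in place. The calculation gives this state of the molecule: 98% into the stretch of the path in which the bonds change, the electronic energy at B3LYP-D3(BJ)/def2-SVP in the gas phase stands at 9.5 kcal/mol above the complex of the two partners; C7-H3 is 1.10 Å long (bond order 0.91), C4-O6 is 1.66 Å long (0.86), N3-H3 is 1.91 Å long (0.05), C8-O6 is 2.28 Å long (0.05).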